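The forecaster had the drawn structures, the list of bonds that change, the level of theory and the medium. It had no energy, no length and no bond order from any calculation.

What do the structures say? The reactant is `C=CC/C=C/C`, an open chain with two double bonds, and the product is `C=C1CC1CC`, a three-membered ring that carries a methylene group and an ethyl group. With labels the step reads `C=[CH:6]C/[CH:9]=[CH:8]/C>>C=[C:6]1C[CH:9]1[CH2:8]C`. C6 bears the hydrogen H6. C6-H6 breaks, C8-H6 forms, and C9-C6 forms, which closes the ring. The reacting atoms H6, C6, C9 and C8 make a ring of four atoms at the saddle point.

How high did the barrier look from there? The forecaster reasoned that a hydrogen shift of this kind would have no easy orbital pathway. It thought that the bond from the vinylic carbon to H6 would be costly to break. The forecaster argued that the new ring bond would return too small a share of bonding energy at the saddle point to pay for this. A very high barrier was therefore expected.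

Where on the path did the saddle point seem to lie? The forecaster judged that the product would lie well above the open diene in energy. It inferred that the saddle point should therefore look like the product. The ring bond was expected to be on the way to its final length, and H6 was expected to stand closer to C8 than to C6.

Now the energies, with one convention: what follows is electronic energy at M06-2X/def2-TZVP on geometries from B3LYP-D3(BJ)/def2-SVP in the gas phase wherever nothing else is named, with each barrier counted from the minimum at the reactant end of the path. For this step the calculation gives a barrier of 86.1 kcal/mol in electronic energy above the minimum at the reactant end of the path at M06-2X/def2-TZVP//B3LYP-D3(BJ)/def2-SVP in the gas phase. On that height, the blind forecast of 72.0 kcal/mol for the barrier in electronic energy above the minimum at the reactant end of the path at M06-2X/def2-TZVP//B3LYP-D3(BJ)/def2-SVP in the gas phase was 14.1 kcal/mol too low.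

What of the hydrogen at the saddle point? The optimised structure has a C8-H6 distance of 1.60 Å at the transition state and a C6-H6 distance of 1.27 Å. The forecast of 1.40 Å for C8-H6 was 0.20 Å too short.

Then the ring bond. The same structure shows a C9-C6 distance of 1.56 Å, to be set beside a C9-C6 distance of 1.47 Å at the product end of the path. For this carbon-carbon contact, the blind forecast of 2.05 Å for C9-C6 at the transition state was 0.49 Å too long.

How far have the bonds come? A word on terms: by bond order is meant the Wiberg bond order in the IAO basis, by charge the IAO charge, at B3LYP-D3(BJ)/def2-SVP. C9-C6 has covered 84% of the way to its product bond order at the transition state, while C8-H6 has covered 35% of the way to its product bond order. C6-H6 has covered 38% of the way to its product bond order, and on average the three forming and breaking bonds stand at 52% of their change in bond order. As to the place of the saddle point on the path, the blind forecast that the transition state would be late does not hold: this is a central transition state.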